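Reacting atoms and the groups on them, as drawn: `C/[N:9]=[N+:6](\C)[N-:1]c1cccc(F)c1.[CH:2]#[CH:8]>>C[N:9]1[N:6](C)[N:1](c2cccc(F)c2)[CH:8]=[CH:2]1`. The step drawn here, read from left to right, is a 1,3-dipolar cycloaddition of an azimine to an alkyne. The azimine is a chain of three nitrogens, N9, N6 and N1, with one substituent on each. N9 has a methyl group and a double bond to N6. N6 has a second methyl group and the formal positive charge. N1 has the formal negative charge and a phenyl ring with fluorine meta to N1. The alkyne is plain acetylene: C2 and C8 joined by a triple bond, one hydrogen on each carbon, no substituent at either end. Two bonds form, N9-C2 and N1-C8, joining the two ends of the nitrogen chain to the two alkyne carbons. N9-N6 drops to a single bond. C2-C8 drops to a double bond. The product is a ring of five atoms in the order N9, N6, N1, C8, C2, and it carries no formal charge. Every structure stays as optimised in the gas phase; a solvent model changes the energy alone; the barriers told here are electronic energies, all at B3LYP-D3(BJ)/def2-SVP; each barrier stands above the separated molecules. In the gas phase this step's barrier is 12.7 kcal/mol; in a conductor-like polarizable continuum model of toluene it is 14.1 kcal/mol, and the shift is +1.4 kcal/mol. Among the steps counted for the class, 406 in all, the median of the shifts is +2.0 kcal/mol, and +0.8 kcal/mol to +3.3 kcal/mol is the span of eight in ten; this step, itself counted, lies within that span. With a further step of the class in view, the estimate of the barrier in the conductor-like model of toluene is the value in the gas phase plus 2.0 kcal/mol, the margin being 1.3 kcal/mol (so far does the span reach from its median); such a margin leaves the continuum model's own error aside; more than half of the median shift is margin here (1.3 kcal/mol of 2.0 kcal/mol): the direction carries to a further step, the size much less so. Carried out on this step, the rule gives 12.7 kcal/mol plus 2.0 kcal/mol, that is 14.7 kcal/mol, beside 14.1 kcal/mol computed in the conductor-like model of toluene, and that leaves 0.6 kcal/mol, inside the margin; had nothing been added, 1.4 kcal/mol would lie between the two.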